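`FC(F)(F)[C:1]([CH:3]=[CH2:6])=[CH2:8].C1CC1[CH:9]=[O:2]>>FC(F)(F)[C:1]1=[CH:3][CH2:6][C@H:9](C2CC2)[O:2][CH2:8]1`

`C[C:1]([CH:3]=[CH2:6])=[CH2:8].C1CC1[CH:9]=[O:2]>>C[C:1]1=[CH:3][CH2:6][C@H:9](C2CC2)[O:2][CH2:8]1`

The pair shown is made of two reactions of a single class: from left to right as drawn, a hetero-Diels-Alder reaction of a diene with a heterodienophile each time.

In both the trifluoromethyl member and the methyl member, the left-hand side holds two molecules: a diene whose four chain carbons run C8, C1, C3, C6, and cyclopropanecarbaldehyde, in which the carbonyl carbon C9 carries the cyclopropyl ring and is double-bonded to O2. The right-hand side of each holds one molecule, with a six-membered ring made of C1, C3, C6, C9, O2 and C8. Two bonds form: C6-C9 joins one end of the diene to the carbonyl carbon, and C8-O2 joins the other end to the carbonyl oxygen. Three double bonds of the left-hand side are gone: C1-C8 drops to a single bond, C6-C3 drops to a single bond, and C9-O2 drops to a single bond. C3-C1 rises to a double bond. The one group changed is the group on C1: a trifluoromethyl group in the trifluoromethyl member, a methyl group in the methyl member. On the left-hand side it sits on C1, an atom whose bonds change. On the right-hand side it again sits on C1, a ring atom next to C8, which carries the new bond to O2.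

Either member's reaction energy is a difference between the separate, relaxed molecules of the two sides: right-hand side less left-hand side; a difference of 1.0 kcal/mol or less is too close to call; above that, the lower reaction energy is the more negative or less positive one; the structures of reactants and products were optimised once, at B3LYP-D3(BJ)/def2-SVP, and their harmonic frequencies come from that level too; what is compared throughout is the reaction energy at B3LYP-D3(BJ)/def2-SVP in the gas phase; in the free energies the temperature is 298.15 K and each molecule is an ideal gas at 1 atm; a product that is one molecule has less free motion than the two reactants had, and only the free energy counts that loss of entropy.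

In electronic energy, -25.9 kcal/mol is computed as the reaction energy of the trifluoromethyl member, -23.6 kcal/mol as that of the methyl member: a difference of 2.3 kcal/mol, and the trifluoromethyl member lies lower.

For the reaction energy in free energy the calculation returns -7.6 kcal/mol for the trifluoromethyl member and -5.4 kcal/mol for the methyl member; the trifluoromethyl member's reaction energy is the lower of the two, by 2.2 kcal/mol.

Subtracting the trifluoromethyl member's reaction energy from the methyl member's gives the energy of a formal exchange: the methyl member's reaction forwards, the trifluoromethyl member's backwards.

The trifluoromethyl member's reaction energy shifts by +18.3 kcal/mol between electronic energy and free energy; the methyl member's shifts by +18.2 kcal/mol; that takes the difference from +2.3 kcal/mol to +2.2 kcal/mol: a change of 0.1 kcal/mol.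

For this class the count runs over 479 pairs, which draw on 470 reactions: 0.3 kcal/mol is the median size of a difference's change, 18.9 kcal/mol that of a reaction energy's shift; in eight pairs out of ten the change is 0.7 kcal/mol or less; a lower member can be named in electronic energy in 337 pairs: in free energy the same member is lower in 317, the other in none, and the call is too close in 20; that count includes this pair.

On a further pair from this class, estimate the difference in free energy by the one in electronic energy; eight times out of ten the two lie within 0.7 kcal/mol; the lower member stays the lower in 317 of 337 pairs that can be ranked; the 0.3 kcal/mol of a difference compares with 18.9 kcal/mol for a reaction energy on its own: at least double; what is measured is the change of the kind of energy, not the error of the harmonic treatment.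

In this pair the difference changes by 0.1 kcal/mol, within the rule's 0.7 kcal/mol; the ranking is the same both times: the trifluoromethyl member lies lower in electronic energy and in free energy.

How often such an estimate holds was counted on some computed cases of the class; for further cases it may hold less often.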